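How high is the barrier of the step `C/[N:3]=[N+:1](\C)[N-:5]c1ccccc1.CO[C:7]#[CH:2]>>CO[C:7]1=[CH:2][N:5](c2ccccc2)[N:1](C)[N:3]1C`, and how far does that figure differ from one calculation to the next?

The ring in which the bonds change holds five reacting atoms at the saddle point: N3, N1 and N5 of the nitrogen chain, and C7 and C2 of the alkyne. The chain is drawn with N3 double-bonded to N1, a formal plus on the middle atom N1 and a formal minus on the end atom N5. Each nitrogen carries one substituent: a methyl group on N3, a methyl group on N1 and a phenyl ring on N5. In the other partner, C7 carries the methoxy group, C2 carries a hydrogen, and a triple bond joins the two carbons.

The two ends of the chain, N3 and N5, are the atoms that reach the alkyne. The product as drawn pairs N3 with C7, the carbon bearing the methoxy group, and N5 with C2, the carbon bearing the hydrogen. So two bonds form: N3-C7 and N5-C2. N3-N1 drops to a single bond. C7-C2 drops to a double bond, the one double bond of the product's ring. The product is drawn as a five-membered ring of three nitrogens in a row and two carbons, and its three nitrogens bear no formal charge. Every substituent stays on the atom that carried it in the starting structures.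

The height of the barrier is the next question.

Each number in a solvent rests on single points at the gas-phase geometries, in electronic energy at B3LYP-D3(BJ)/def2-SVP, and is set against the gas phase; the barrier is counted from the complex of the two partners; up to 0.5 kcal/mol counts as about the same.

The calculation gives a barrier of 21.4 kcal/mol in the gas phase.

In acetonitrile the conductor-like model raises the barrier by 0.9 kcal/mol and SMD raises it by 0.5 kcal/mol: the second counts as about the same as in the gas phase.

In toluene the conductor-like model raises the barrier by 0.5 kcal/mol and SMD leaves it unchanged to the tenth of a kcal/mol: both count as about the same as in the gas phase.

Between the two solvents in the conductor-like model the barrier differs by 0.4 kcal/mol, which counts as about the same.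

Charges are IAO charges.

The labelled atoms are N3, N1 and N5 of the nitrogen chain and C7 and C2 of the alkyne; at them N3-C7 and N5-C2 form, N3-N1 drops to a single bond and C7-C2 drops to a double bond.

The labelled atoms bear 0.27 e less charge, whatever its sign, at the transition state than at the reactant end of the path.

Take 100 steps computed alike whose labelled atoms bear over 0.10 e less charge, signs aside, at the transition state: acetonitrile in the conductor-like model lowers the barrier in 31 of them, leaves it about the same in 35 and raises it in 34; this step is among the 34 with the higher barrier; in SMD acetonitrile leaves this step's barrier about the same.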